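`[O-][C:6](=[CH2:2])/[NH+:4]=[CH:5]\[CH3:8]`

Two bonds have to be made, C5-H8 and C2-C8, and one has to be given up, C8-H8. That is what a reading of `[O-][C:6](=[CH2:2])/[NH+:4]=[CH:5]\[CH3:8]` against `O=[C:6]1[CH2:2][CH2:8][CH2:5][NH:4]1` yields.

What does this mean for the skeleton? In the open chain C8 is the methyl carbon on C5, and C2 is the methylene end attached to C6. H8 leaves C8 for the neighbouring C5, and C8 is then joined to C2. C2 is already linked through C6 and N4 to C5, so a ring of five atoms closes in `O=[C:6]1[CH2:2][CH2:8][CH2:5][NH:4]1`, with the carbonyl carbon C6 next to N4. The formal charges drawn on oxygen and on N4 are gone in the product.

What happens to the drawn multiple bonds? C5-N4 drops to a single bond, and C2-C6 drops to a single bond as well, while the bond from C6 to oxygen rises to a double bond.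

How are the reacting atoms arranged at the saddle point? They form a ring of six atoms there.

Where do the geometries come from? The saddle point and the minima on both sides were optimised at B3LYP-D3(BJ)/def2-SVP in the gas phase. Every other level is a single point on those same structures.

That leaves the questions about energy. How high is the barrier of this step, and what does the number do when the level is exchanged while the geometries stay as they are? A convention is needed for this: barriers are counted from the minimum at the reactant end of the path; unless something else is named they are given in electronic energy, in the gas phase, at B3LYP-D3(BJ)/def2-SVP.

What does leaving out the dispersion correction do, with the basis set kept? For this saddle point, in electronic energy in the gas phase, the change from B3LYP-D3(BJ)/def2-SVP to B3LYP/def2-SVP//B3LYP-D3(BJ)/def2-SVP moves the barrier, counted from the minimum at the reactant end of the path, by 0.6 kcal/mol, which counts as about the same.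

What does the third level do? Here, in electronic energy in the gas phase, the change from B3LYP-D3(BJ)/def2-SVP to M06-2X/def2-TZVP//B3LYP-D3(BJ)/def2-SVP raises the barrier, counted from the minimum at the reactant end of the path, by 1.6 kcal/mol.

Which barriers stand behind these two shifts? In the same order of levels, on the geometries optimised at B3LYP-D3(BJ)/def2-SVP, the saddle point's and those of the minima on both sides, the barrier in electronic energy above the minimum at the reactant end of the path in the gas phase comes to 59.5 kcal/mol at B3LYP-D3(BJ)/def2-SVP, 60.1 kcal/mol at B3LYP/def2-SVP and 61.1 kcal/mol at M06-2X/def2-TZVP.

How does the energy of the ring compare with that of the open chain? At the geometry's own level the calculation gives a reaction energy of -57.0 kcal/mol in electronic energy between the minima at the two ends of the path at B3LYP-D3(BJ)/def2-SVP in the gas phase. The second level yields a reaction energy of -56.6 kcal/mol in electronic energy between the minima at the two ends of the path at B3LYP/def2-SVP//B3LYP-D3(BJ)/def2-SVP in the gas phase. The third level comes to a reaction energy of -57.7 kcal/mol in electronic energy between the minima at the two ends of the path at M06-2X/def2-TZVP//B3LYP-D3(BJ)/def2-SVP in the gas phase.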